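`[CH2:2]1c2c(C[CH2:1][N:7]1[C:5]([c:6]1[cH:3]cc3[nH]cnc3c1)=[O:4])[nH]nc2-c1cccc(c1)Cl`

Start with what sits on each end of the bond. The carbonyl carbon C5 holds O4 and, through C6, a benzimidazole, with the aromatic carbon C3 beside C6. The ring nitrogen N7 holds the methylenes C1 and C2, which belong to a saturated ring fused to a pyrazole. Here is the whole molecule: `[CH2:2]1c2c(C[CH2:1][N:7]1[C:5]([c:6]1[cH:3]cc3[nH]cnc3c1)=[O:4])[nH]nc2-c1cccc(c1)Cl`

C5-N7 is the moving part. The step is a turn around the bond from carbon to nitrogen of a tertiary amide. C2 sits against a pyrazole carbon, C1 sits against a further methylene, and the chlorophenyl hangs from the far side of the pyrazole. Both energies and geometries were computed with OrbMol v2, which is a neural network potential.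

The forecaster saw the drawing, the kind of step and a note on the starting form, and no number. The forecaster reasoned that the nitrogen lone pair fed into the carbonyl and that turning broke this overlap, placing the saddle point near a perpendicular arrangement, with the nitrogen pyramidalised and its lone pair roughly in the carbonyl plane. With C1 and C2 tied back into the ring, and differing only in their neighbours, start and end were judged almost equal in energy, and the chlorophenyl was taken as a spectator. The forecaster pictured the benzimidazole twisted out of the amide plane before the turn, its ortho hydrogens, including the one on C3, clashing with the ring methylenes at some cost in conjugation. At the transition state, the thinking went, that clash eased and the aryl ring could conjugate fully with a carbonyl no longer shared with nitrogen, which put the barrier below that of a simple aliphatic amide. An isolated molecule also lacked surroundings to support its polar starting form, and the forecaster took this to lower the barrier a little further. The axis was pictured stretching to a near single-bond value at the transition state.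

Numbers mean gas-phase electronic energy, measured from the first minimum. The calculation gave a saddle point 10.8 kcal/mol above the start. The path was traced from one starting conformer. End minus start comes to -0.1 kcal/mol, and the two count as level. Before the turn C1 stands on the side of O4, and after the turn C2 does. The dihedral angle O4-C5-N7-C1 runs from about 15° before the turn to 63° in the transition structure and to about 155° after the turn. The torsion O4-C5-N7-C2 runs from about 180° through -61° in the transition structure to about -5°. At the saddle point both groups on N7 lean toward O4, one on each face of the carbonyl plane. C5-N7 reads 1.44 Å in the transition structure, against 1.37 Å before the turn and 1.37 Å after the turn. The guess for the axis at the saddle point, 1.45 Å, came out 0.01 Å too long. At the saddle point the sum of the three bond angles at N7 comes to about 330°; it is 358° before the turn and 356° after the turn. Just one of the two ways over the top was calculated. C5-C6 passes from 1.50 Å through 1.48 Å in the transition state to 1.50 Å. Before the turn the departure from flat about C5-C6 is about 55°, at the saddle point about 0°, after the turn about 40°. The group joined through C5-C6 turns as well. For the barrier the guess stood at 14.0 kcal/mol, 3.2 kcal/mol too high. OrbMol v2 was fitted to ωB97M-V in def2-TZVPD.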